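Bonds to make and break, read off the drawing: `C/[N:6]=[N+:5](\C)[N-:8]C(=O)C(F)(F)F.COC(=O)[CH:1]=[CH2:7]>>COC(=O)[C@@H:1]1[N:6](C)[N:5](C)[N:8](C(=O)C(F)(F)F)[CH2:7]1`. As drawn, from left to right, this step is a 1,3-dipolar cycloaddition of an azimine to an alkene.

N6-C1 and N8-C7 are the two new bonds. No bond breaks outright. N6-N5 drops to a single bond, and C1-C7 drops to a single bond. Note the pairing: N6 goes to the carbon with the ester group, and N8 goes to the methylene end.

Left side, molecule one: the azimine, an open chain of three nitrogens. N6 carries a methyl group and is double-bonded to N5. N5 is the middle atom, with a second methyl group and a formal plus charge. N8 is the other end of the chain, with a formal minus charge and a trifluoroacetyl group attached through its carbonyl carbon.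

Left side, molecule two: the alkene, with C1 double-bonded to C7. C1 carries one hydrogen and the methoxycarbonyl group, and C7 carries two hydrogens.

Right side: one molecule, a saturated five-membered ring of three nitrogens and two carbons, in the ring order C1, N6, N5, N8, C7. The product is drawn with no formal charges. Each ring nitrogen has three single bonds, with a methyl group on N6, a methyl group on N5 and the trifluoroacetyl group on N8. C1 is a stereocentre in the drawing, with N6, C7, the ester carbon and one hydrogen around it. C7 is now a ring methylene between N8 and C1.

The geometries come from B3LYP-D3(BJ)/def2-SVP and stay the same at both levels; reaction energies are differences between the separate, relaxed molecules of the two sides; the energies are electronic, in the gas phase. From M06-2X/def2-TZVP to ωB97M-V/def2-TZVP this step's reaction energy goes from -42.2 kcal/mol to -44.1 kcal/mol, a shift of -1.9 kcal/mol. Among the 232 steps counted for this class, the shift has its median at -2.1 kcal/mol; -2.6 kcal/mol to -1.2 kcal/mol holds eight of ten; this step is among those counted and lies inside that span. On a further step of the class, the class's rule gives that step's reaction energy at ωB97M-V/def2-TZVP as the one at M06-2X/def2-TZVP less 2.1 kcal/mol, allowing 0.9 kcal/mol, as far as that span reaches from the median; such a margin covers the move from one level to the other and says nothing of the error left at the second. Worked on this step, -42.2 kcal/mol less 2.1 kcal/mol makes -44.3 kcal/mol, against -44.1 kcal/mol at ωB97M-V/def2-TZVP; the two values lie 0.2 kcal/mol apart, inside the margin.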